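Question: for the step `C1CO[B:1]([CH2:6][C:8]#[CH:7])O1.CC(C)(Cl)[CH:4]=[O:9]>>CC(C)(Cl)[C@@H:4]([CH:7]=[C:8]=[CH2:6])[O:9][B:1]1OCCO1`, which bonds change, how far has each come at the transition state, and how high is the barrier?

Answer: the frontier orbitals open the reasoning, and for them partner A is `[CH:7]#[C:8][CH2:6][B:1]1OCCO1`, which bears B1, C6, C7 and C8, and partner B is `CC(C)(Cl)[CH:4]=[O:9]`, which bears C4 and O9. Partner A brings the HOMO of partner A at -7.0 eV at B3LYP-D3(BJ)/def2-SVP and the LUMO of partner A at 0.7 eV at B3LYP-D3(BJ)/def2-SVP. Partner B brings the HOMO of partner B at -7.3 eV at B3LYP-D3(BJ)/def2-SVP and the LUMO of partner B at -1.3 eV at B3LYP-D3(BJ)/def2-SVP. Which HOMO lies closest to the LUMO across the pair? The gap from the HOMO of partner A to the LUMO of partner B at B3LYP-D3(BJ)/def2-SVP, 5.7 eV, is smaller than the gap from the HOMO of partner B to the LUMO of partner A at B3LYP-D3(BJ)/def2-SVP, 8.1 eV.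

Now the drawn structures. The step drawn here, read from left to right, is a propargylboration of an aldehyde, in which the far end of the triple bond takes the carbonyl carbon over a ring of six. Two bonds form, C7-C4 and B1-O9, and one breaks, C6-B1. Beside these, C8-C6 gains double-bond character, C7-C8 is drawn triple on the left and double on the right, and O9-C4 is drawn double on the left and single on the right. C6 is the methylene end joined to B1, C7 is the terminal alkyne carbon, and C8 stands between them. B1 belongs to a five-membered ring with two oxygen atoms and two carbon atoms. C4 carries a hydrogen and a carbon bearing chlorine and two methyl groups. Four questions are open. Which of the three bonds has moved furthest at the transition state? Does the path pass through an intermediate? Which partner gives electrons? What does it cost to bend each partner into shape?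

Charges are IAO charges and bond orders are Wiberg bond orders in the IAO basis, at B3LYP-D3(BJ)/def2-SVP. The optimised saddle point, with a single imaginary frequency of 197i cm-1, has the reacting atoms in a ring of six and shows C7-C4 at 2.29 Å and B1-O9 at 1.58 Å and C6-B1 at 1.71 Å at the transition state. Its bonds carry a bond order of 0.24 for C7-C4, a bond order of 0.66 for B1-O9 and a bond order of 0.73 for C6-B1. In terms of progress, C7-C4 stands at 24% of its change in bond order, and B1-O9 stands at 58% of its change in bond order. Likewise, C6-B1 stands at 22% of its change in bond order. At the transition state, B1-O9 is further along than C6-B1. As for the sequence, along the path B1-O9 changes before C6-B1. The path has a single stage, and the transition state is early.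

Next comes the direction of electron flow. Partner B has given up 0.12 e of charge at the transition state, and partner A has taken up 0.12 e of charge at the transition state.

The energies can now be taken up, and energies are given in electronic energy at ωB97M-V/def2-TZVP//B3LYP-D3(BJ)/def2-SVP in the gas phase and a barrier is counted from the separated molecules, unless something else is named. The price of bending the two partners is the next question. The electronic distortion energy of partner B at B3LYP-D3(BJ)/def2-SVP in the gas phase, 11.2 kcal/mol, is smaller than that of partner A, 32.3 kcal/mol. Against that stands an electronic interaction energy of -40.1 kcal/mol between the two distorted partners at the transition state at B3LYP-D3(BJ)/def2-SVP in the gas phase.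

How high is the climb? The calculation gives a barrier of 9.0 kcal/mol at ωB97M-V/def2-TZVP//B3LYP-D3(BJ)/def2-SVP in the gas phase, in electronic energy, above the separated molecules.

Where does the step end? It ends with a -44.3 kcal/mol reaction energy at ωB97M-V/def2-TZVP//B3LYP-D3(BJ)/def2-SVP in the gas phase, in electronic energy, between the separate, relaxed molecules of the two sides.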